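Which bonds change when this sulfilimine comes apart, and what margin do I keep on its barrier?

Start with the reaction as drawn, `COC(OC)S(=O)(=O)[N:1]=[S@:3](C)[CH2:5][CH3:2]>>[CH2:2]=[CH2:5].COC(OC)S(=O)(=O)[NH:1][S:3]C`, and with what sits at its reacting atoms. S3 carries a methyl group and an ethyl group and is doubly bonded to N1, and N1 carries a sulfonyl group whose carbon bears two methoxy groups. As drawn, from left to right, this step is a syn elimination of a sulfilimine over five centres, the nitrogen taking the beta hydrogen, giving an alkene and a sulfenamide.

C5 is the methylene carbon of the ethyl group, bonded to S3, and C2 is the methyl end of that group, with H2 as one of its three hydrogens. H2 passes from C2 to N1: H2-C2 breaks and H2-N1 forms. C5-S3 breaks, and C2-C5 rises to a double bond, which gives the alkene `[CH2:2]=[CH2:5]`. The other product, `COC(OC)S(=O)(=O)[NH:1][S:3]C`, is the sulfenamide: N1 holds the former H2, the sulfonyl group and S3 through a bond drawn single, and S3 has two neighbours, N1 and the methyl carbon. S3 is drawn with a defined configuration in the reactant, and that mark is absent from the sulfenamide.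

The geometries are those optimised in the gas phase, and a solvent model enters by single-point energies on them; each barrier stands above the reactant at its lowest located minimum; one level serves throughout, B3LYP-D3(BJ)/def2-SVP, and the energies are electronic. For this step a barrier of 23.9 kcal/mol in the gas phase stands beside one of 28.0 kcal/mol in a conductor-like polarizable continuum model of acetonitrile, and the shift is +4.1 kcal/mol. Taking the 75 counted steps of the class together, the median shift of the barrier is +3.2 kcal/mol; eight of ten lie between +1.2 kcal/mol and +4.6 kcal/mol; this step, itself counted, lies within that span. With a further step of the class in view, the estimate of the barrier in the conductor-like model of acetonitrile is the value in the gas phase plus 3.2 kcal/mol, plus or minus 2.0 kcal/mol, the farthest that the span runs from its median; what the margin covers is the shift's spread among the counted steps, not a model's error; the margin of this class is larger than half of its median shift (2.0 kcal/mol against 3.2 kcal/mol): in eight of ten counted steps the barrier shifts the same way, by +1.2 kcal/mol at one end and +4.6 kcal/mol at the other. Carried out on this step, the rule gives 23.9 kcal/mol plus 3.2 kcal/mol, that is 27.1 kcal/mol, while the conductor-like model of acetonitrile gives 28.0 kcal/mol; the gap, 0.9 kcal/mol, lies inside the margin; with nothing added the gap would be 4.1 kcal/mol. On the same geometries the more reliable ωB97M-V/def2-TZVP gives this step a gas-phase barrier of 36.6 kcal/mol.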